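Which bonds have to be made and which have to give way when you read `Fc1ccccc1[C:6]#[N+:3][S-:2].O=C[CH:8]=[CH2:7]>>O=C[C@@H:8]1[C:6](c2ccccc2F)=[N:3][S:2][CH2:7]1`? The step drawn here, read from left to right, is a 1,3-dipolar cycloaddition of a nitrile sulfide to an alkene.

Two bonds have to be made, C6-C8 and S2-C7. Nothing on the drawing comes apart entirely: the other two changes are changes of bond order, at C6-N3 and at C8-C7.

Start with the left-hand molecule. What do you have there? A chain of three reacting atoms, C6, N3 and S2. C6 is joined to N3 by a triple bond, and N3 is bonded to S2. N3 carries the formal positive charge, S2 the formal negative charge. Besides N3, C6 bears a phenyl ring with a fluorine on the ring carbon next to the point of attachment.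

Now the right-hand molecule, propenal. Its double bond is C8-C7. What sits at those two carbons? C7 is a methylene end, with two hydrogens. C8 bears one hydrogen and the aldehyde group.

Which end goes to which? Read the labels: C6 is joined to C8, the carbon with the aldehyde group, and S2 to C7, the methylene end.

What do you get? The product has a new five-membered ring in which sulfur and nitrogen are neighbours. C6-N3 is a double bond there, C8-C7 drops to a single bond, and the formal charges are gone. C8, with its aldehyde group and hydrogen, is a stereocentre as drawn.

Barriers from the complex of the two partners, in electronic energy, in the gas phase, on geometries optimised at B3LYP-D3(BJ)/def2-SVP. From the separated molecules this step's barrier at M06-2X/def2-TZVP reads 5.3 kcal/mol; they first bind to a complex 6.5 kcal/mol below them, and from that complex the barriers here are counted. 11.8 kcal/mol at M06-2X/def2-TZVP, 10.8 kcal/mol at ωB97M-V/def2-TZVP: this step's barrier moves by -1.0 kcal/mol between the two. Over 667 steps of the class, computed alike, that change has a median of -0.9 kcal/mol; its middle eight tenths run from -1.5 kcal/mol to -0.3 kcal/mol: this step lies inside that span. For a next step of this class computed alike: add the class's median to the barrier at M06-2X/def2-TZVP and allow for 0.6 kcal/mol: in eight of ten or more of these steps the sum lay that near the barrier at ωB97M-V/def2-TZVP. For this step too the sum came within the allowance: 10.9 kcal/mol, 0.1 kcal/mol from its barrier at ωB97M-V/def2-TZVP; taken as it is, the barrier at M06-2X/def2-TZVP misses that at ωB97M-V/def2-TZVP by 1.0 kcal/mol; this step is itself among the 667 steps counted.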